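`C[C@@H]1[C@@H](C)[C@H:4]2[CH:5]=[CH:1][C@@H:3]1[C:8](=O)[O:7]2>>O=[C:8]=[O:7].C[C@@H]1[C@@H](C)[CH:4]=[CH:5][CH:1]=[CH:3]1`

`CS[C@H]1[C@H](C)[C@@H:4]2[CH:5]=[CH:1][C@H:3]1[C:8](=O)[O:7]2>>O=[C:8]=[O:7].CS[C@H]1[C@H](C)[CH:4]=[CH:5][CH:1]=[CH:3]1`

The two reactions shown share their class: either one, taken from left to right as drawn, is a retro-Diels-Alder loss of carbon dioxide from the bicyclic adduct of a 2-pyrone and an alkene.

One group separates the two structures: where the methyl member carries a methyl group, the methylthio member carries a methylthio group, bound through its sulfur atom to a ring carbon. On the left-hand side of each reaction stands one bicyclic molecule. Its carbon skeleton is a ring of six atoms, spanned by a bridge of two atoms. That bridge is an ester unit: C8, which also bears a carbonyl oxygen, is bonded to C3, and O7 is bonded to C4. C1 and C5 are the two alkene carbons of the ring. On the right-hand side stand two molecules, carbon dioxide and a cyclohexadiene. In both members C3-C8 breaks and C4-O7 breaks, and O7-C8 rises to a double bond. In the ring, C3-C1 rises to a double bond, C5-C4 rises to a double bond, and C1-C5 drops to a single bond. On both sides of each reaction the changed group sits on the ring carbon bonded to C3, next to an atom whose bonds change.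

A reaction energy is, for both members, the difference between the separate, relaxed molecules of the two sides, left-hand side subtracted from right-hand side; at neither level is a structure relaxed again: reactants and products stand as optimised at B3LYP-D3(BJ)/def2-SVP; a difference of 1.0 kcal/mol or less is too close to call; above that, the lower reaction energy is the more negative or less positive one; the four reaction energies are electronic energies, computed for the gas phase. For the reaction energy at B3LYP-D3(BJ)/def2-SVP the calculation returns -2.0 kcal/mol for the methyl member and -4.9 kcal/mol for the methylthio member: a difference of 2.9 kcal/mol, and the methylthio member lies lower. The reaction energies at B3LYP-D3(BJ)/def2-TZVP are -8.3 kcal/mol (the methyl member) and -11.5 kcal/mol (the methylthio member); the difference comes to 3.2 kcal/mol, and the lower value belongs to the methylthio member. Run the methylthio member's reaction forwards and the methyl member's backwards, on paper: the energy of that exchange is the methylthio member's reaction energy less the methyl member's. As the level changes, the methyl member's reaction energy shifts by -6.3 kcal/mol, the methylthio member's by -6.6 kcal/mol; the difference was -2.9 kcal/mol and becomes -3.2 kcal/mol: a change of 0.3 kcal/mol. The count for this class covers 115 pairs built from 117 reactions: the median sizes are 6.5 kcal/mol for the shift of a reaction energy and 0.2 kcal/mol for the change of a difference; in eight pairs out of ten the change stays at 0.5 kcal/mol or less; a lower member can be named at B3LYP-D3(BJ)/def2-SVP in 53 pairs: at B3LYP-D3(BJ)/def2-TZVP the same member is lower in 50, the other in none, and the call is too close in 3; this pair is one of the pairs counted for the class. If a further pair from the class is to be judged, take the difference at B3LYP-D3(BJ)/def2-TZVP to be its value at B3LYP-D3(BJ)/def2-SVP: within 0.5 kcal/mol of that value eight times out of ten; in 50 of the 53 ranked pairs the lower member stays the same; a difference changes by 0.2 kcal/mol in the median, a reaction energy on its own shifts by 6.5 kcal/mol: at least twice as much; the counts compare one setting with the other and give no verdict on either level. This pair's own difference changes by 0.3 kcal/mol between the two settings, within the rule's 0.5 kcal/mol; at B3LYP-D3(BJ)/def2-SVP as at B3LYP-D3(BJ)/def2-TZVP, the lower reaction energy belongs to the methylthio member.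

How often such an estimate holds was counted on some computed cases of the class; for further cases it may hold less often.

The reaction energies are better taken from ωB97M-V/def2-TZVP, which on the same geometries gives -0.6 kcal/mol for the methyl member and -3.0 kcal/mol for the methylthio member.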